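At the reactant end of the path two separate molecules lie side by side. One is `C1CC1[N+:1](=[CH2:7])[O-:3]`, in which the nitrogen N1 carries a cyclopropyl ring, a terminal methylene carbon C7 drawn with a double bond to N1, and the oxygen O3; the drawing puts a formal positive charge on N1 and a formal negative charge on O3. The other is `C[C:9]([N+](=O)[O-])=[CH2:2]`, an alkene whose carbon C9 bears both a methyl group and a nitro group, while C2 is an unsubstituted methylene end. The product is `C[C@:9]1([N+](=O)[O-])[O:3][N:1](C2CC2)[CH2:7][CH2:2]1`, a saturated ring of five atoms made up of C9, O3, N1, C7 and C2.

Comparison of the drawn structures fixes what has to happen. Two bonds form: C7-C2 is a new bond between the two methylene carbons, and O3-C9 is a new bond from the oxygen to the substituted alkene carbon. C7-N1 drops to a single bond, and C2-C9 drops to a single bond as well. At the transition state the reacting atoms form a ring of five atoms, and the calculated arrangement is the exo one.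

The drawings leave several matters open. How are the two pairs of atoms placed at the start of the stretch in which the bonds change? Where on that stretch does the transition state lie, and how high is it? Do the two new bonds change together or one after the other?

Two conventions are needed for what comes next. Throughout, charges are IAO charges and bond orders are Wiberg bond orders in the IAO basis. Further, energies are given in electronic energy at B3LYP-D3(BJ)/def2-SVP in the gas phase, unless something else is named, and a barrier is counted from the complex of the two partners.

The things to look at near the start are the two gaps, carbon to carbon and oxygen to carbon, and the energy that goes with them. In the calculation, 1% into the stretch of the path in which the bonds change, the electronic energy at B3LYP-D3(BJ)/def2-SVP in the gas phase stands at 3.1 kcal/mol above the complex of the two partners; C7-C2 is 2.63 Å long (bond order 0.08), O3-C9 is 2.59 Å long (0.06).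

The next matter is the location of the saddle point. According to the computed path, the transition state comes at 37% of the stretch of the path in which the bonds change. Its height on the path's own surface is a barrier in electronic energy above the complex of the two partners at B3LYP-D3(BJ)/def2-SVP in the gas phase that comes to 10.8 kcal/mol. A single-point evaluation on the same geometries gives a barrier in electronic energy above the complex of the two partners at ωB97M-V/def2-TZVP//B3LYP-D3(BJ)/def2-SVP in the gas phase that comes to 15.5 kcal/mol. What these two values show is the spread between two density functional descriptions of one geometry; neither is to be read as anything beyond a model result.

Beyond the saddle point, attention goes back to the same two contacts, now on the product side of the stretch, and to where the energy stands with respect to the complex. At this stage of the computed path, 76% into the stretch of the path in which the bonds change, the electronic energy at B3LYP-D3(BJ)/def2-SVP in the gas phase stands at 1.9 kcal/mol below the complex of the two partners; C7-C2 is 1.58 Å long (bond order 0.92), O3-C9 is 1.87 Å long (0.62).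

There remains the question of sequence, which the drawn structures leave open and which only the bond orders followed along the whole path can address. On that evidence, along the path C7-C2 changes before O3-C9.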